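I start with what the forecaster could see: the two drawn structures, the list of bonds that change, the method and the medium. It saw no energy, no length, no bond order. I put myself in the same seat and read the drawing.

The reactant is `C1C[n:5]2[c:9]1[n:6][cH:7][cH:8]2`. A five-membered ring holds N5, C9, N6, C7 and C8. A four-membered ring shares the N5 and C9 edge with it. The product is `C1C[N:5]=[C:9]1[N:6]=[C:7]=[CH2:8]`. The five-membered ring is gone. The four-membered ring is still there.

Which bonds must move? C8-N5 breaks. C7-H7 breaks. C8-H7 forms. So the hydrogen steps from one carbon to its neighbour, and the ring opens at the bridgehead nitrogen. What is left is a chain of C8, C7 and N6 with cumulated double bonds, hanging on C9. In the drawing N5 now carries a double bond to C9.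

Now the forecast. The forecaster reasoned that the price would be set by what is given up. It thought that the stabilisation of the five-membered ring and a carbon-nitrogen single bond would both be lost. It expected the new cumulated double bonds to repay only a part of that. It judged that a hydrogen shift between neighbouring carbons should be a tight and costly motion in itself. The forecaster concluded that the barrier would be very high. It also expected the reaction to cost energy overall, so the saddle point should look like the product. The forecaster pictured the hydrogen close to its new carbon, and it pictured the carbon-nitrogen bond stretched yet still holding on.

I commit to that picture and turn to the calculation. Geometry comes before energy. At the saddle point the calculation gives lengths of 1.62 Å for C8-H7 and 1.19 Å for C7-H7 and 2.93 Å for C8-N5 at the transition state. For scale, the ring bond starts as C8-N5 at 1.38 Å at the reactant end of the path. The hydrogen starts on its old carbon, with C7-H7 at 1.09 Å. For the two bonds to hydrogen, C8-H7 at the transition state, 1.62 Å, is longer than C7-H7, 1.19 Å.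

How far has each bond gone? I need a yardstick: the bond orders are of Wiberg's kind, in the IAO basis and the charges are IAO charges, at B3LYP-D3(BJ)/def2-SVP. On the ring bond, C8-N5 stands at 92% of its change in bond order at the transition state. On the new bond to hydrogen, C8-H7 stands at 26% of its change in bond order. On the old one, C7-H7 stands at 32% of its change in bond order. As for the sequence, along the path C8-N5 changes before C8-H7, and along the path C7-H7 lags behind C8-N5. Yet the path has a single stage. Averaged, the three forming and breaking bonds have made 50% of their change in bond order on average at the transition state.

What moves at the very top? The calculation gives a single imaginary frequency of 542i cm-1. In that mode, of the stretching of the three forming and breaking bonds in the imaginary mode, C8-H7 makes up 86%.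

Where does the charge go? The calculation puts N5 with a charge of -0.11 e at the reactant end of the path and then N5 with a charge of -0.37 e at the transition state.

Now the energies. One convention for all of them: barriers are counted from the minimum at the reactant end of the path; unless something else is named they are given in electronic energy, in the gas phase, at ωB97M-V/def2-TZVP//B3LYP-D3(BJ)/def2-SVP. The calculation gives a barrier of 91.8 kcal/mol in electronic energy above the minimum at the reactant end of the path at ωB97M-V/def2-TZVP//B3LYP-D3(BJ)/def2-SVP in the gas phase. Across the methods, on this one geometry the barrier in electronic energy above the minimum at the reactant end of the path in the gas phase comes to 93.5 kcal/mol at B3LYP-D3(BJ)/def2-SVP, 94.0 kcal/mol at M06-2X/def2-TZVP and 91.8 kcal/mol at ωB97M-V/def2-TZVP. From end to end the calculation gives a reaction energy of 29.0 kcal/mol in electronic energy between the minima at the two ends of the path at ωB97M-V/def2-TZVP//B3LYP-D3(BJ)/def2-SVP in the gas phase.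

I go through the items one by one. On the height: the blind forecast of 68.0 kcal/mol for the barrier in electronic energy above the minimum at the reactant end of the path at ωB97M-V/def2-TZVP//B3LYP-D3(BJ)/def2-SVP in the gas phase came out 23.8 kcal/mol too low. On the new bond to hydrogen: the blind forecast of 1.35 Å for C8-H7 at the transition state came out 0.27 Å too short. On the ring bond: the forecast of 1.95 Å for C8-N5 came out 0.98 Å too short. On the place of the saddle point along the path: the blind forecast that the transition state would be late does not hold: this is a central transition state.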